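`[CH3:4][CH3:3].C/[CH:5]=[C:1](/C)N`

Start with what sits at the reacting atoms: C1 bears an amino group and a methyl group, C5 a methyl group and one hydrogen, and C3 and C4 bear only hydrogens, in `[CH3:4][CH3:3].C/[CH:5]=[C:1](/C)N>>[CH2:4]=[CH2:3].C[CH2:5][CH:1](C)N`. In this step two carbon-hydrogen bonds form, two carbon-hydrogen bonds break, a carbon-carbon single bond becomes a double bond and a carbon-carbon double bond becomes a single bond; the steps of its class, steps that start from two molecules, taken from a public data set and computed anew, all share this pattern of bonds between the same elements. The sorting looks at the changing bonds and at which of them share an atom, at nothing beyond in the molecules; the members hold up to 10 non-hydrogen atoms.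

The molecule `[CH3:4][CH3:3]` is ethane, with C3 and C4 as its two carbons; H3 on C3 and H4 on C4 are the two hydrogens it gives up. The molecule `C/[CH:5]=[C:1](/C)N` is an amine whose nitrogen stands directly on the double bond C1-C5, and C1 has no hydrogen of its own as drawn. Both molecules are neutral. Now the bonds, one hydrogen at a time: C3-H3 breaks and C1-H3 forms. For the other hydrogen, C4-H4 breaks and C5-H4 forms. C3-C4 rises to a double bond, and C1-C5 drops to a single bond. At the saddle point the reacting atoms form a ring of six atoms: C1, H3, C3, C4, H4 and C5. On the product side, `[CH2:4]=[CH2:3]` is ethene, with two hydrogens left on each of C3 and C4. The other product, `C[CH2:5][CH:1](C)N`, is a saturated amine: C1 now bears the former H3 as well as its amino and methyl groups, which puts four different groups on it, and C5 now bears the former H4 beside its methyl group and its original hydrogen.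

In this class two molecules meet at the saddle point; level, geometries and harmonic frequencies: B3LYP-D3(BJ)/def2-SVP; ideal gases, 298.15 K, 1 atm each; barriers count from the separated molecules. A free energy of activation holds more than the electronic barrier: the changes in zero-point energy and thermal enthalpy, and the entropy change times minus the temperature. +8.0 kcal/mol: that is the correction of this step, whose barrier is 52.3 kcal/mol in electronic energy and 60.3 kcal/mol in free energy. The entropy term alone comes to +12.0 kcal/mol: at the saddle point two molecules move as one unit, and free motion has turned into vibration. Four in five of 74 counted steps of the class show a correction from +7.2 kcal/mol to +9.0 kcal/mol, median +8.1 kcal/mol; this step's correction lies inside that range. For a further step of the class: its electronic barrier plus 8.1 kcal/mol, margin 0.9 kcal/mol: enough in at least four of five counted steps. 52.3 kcal/mol plus 8.1 kcal/mol makes 60.4 kcal/mol; computed: 60.3 kcal/mol; the gap, 0.1 kcal/mol, lies inside the margin. This step's electronic barrier is better taken from ωB97M-V/def2-TZVP, which on the same geometries gives 59.7 kcal/mol.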